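What bonds change in the step `C[c:11]1[n:8][cH:6][cH:5][n:9][n:3]1.CS[CH:10]=[CH2:1]>>CS[C@H:10]1[C@H:5]2[CH:6]=[N:8][C@:11](C)([N:3]=[N:9]2)[CH2:1]1`, and how high is its barrier?

Two bonds have to be made, C11-C1 and C5-C10, and none of the bonds drawn in the reactants has to break. C1-C10 is the double bond of the alkene unit, and it drops to a single bond. The remaining changes lie in the six-membered ring of `C[c:11]1[n:8][cH:6][cH:5][n:9][n:3]1`, whose atoms run C11, N8, C6, C5, N9, N3. Its six bonds are all drawn alike, between single and double. C11-N3, N9-C5, C11-N8 and C6-C5 drop to single bonds, and N3-N9 and N8-C6 rise to double bonds.

C11 carries the methyl group and stands between N3 and N8. C5 carries a hydrogen and stands between C6 and N9. These two carbons lie opposite each other, three bonds apart along either side of the ring, so the alkene unit spans the ring from corner to corner. In `[CH2:1]=[CH:10]SC`, C10 carries the methylthio group and C1 is the methylene end. The product joins the methylene end to C11 and the sulfur-bearing C10 to C5. C11 thus ends with four single bonds, to the methyl carbon, N3, N8 and C1, and C5 ends with four single bonds, to hydrogen, C6, N9 and C10.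

The drawn product is a bridged bicycle. C5 and C11 are the bridgeheads, and three two-atom bridges link them: C6 and N8, N9 and N3, C10 and C1. Read in pairs, these bridges give three six-membered rings, all sharing C5 and C11. Two bridges carry a double bond, and the third is saturated and bears the methylthio group on C10. The sulfur atom and its methyl group take no part in the bond changes. Every atom of both reactants stays in the product, so the step is an addition with nothing lost.

Each number in a solvent rests on single points at the gas-phase geometries, in electronic energy at B3LYP-D3(BJ)/def2-SVP, and is set against the gas phase; the barrier is counted from the complex of the two partners; up to 0.5 kcal/mol counts as about the same. For this addition the calculation finds a barrier of 25.7 kcal/mol in the gas phase. The conductor-like model lowers the barrier by 0.8 kcal/mol in acetonitrile and lowers it by 0.4 kcal/mol in toluene: the second counts as about the same as in the gas phase. SMD lowers the barrier by 0.6 kcal/mol in acetonitrile and raises it by 0.2 kcal/mol in toluene: the second counts as about the same as in the gas phase. For toluene SMD leaves the barrier 0.6 kcal/mol above the conductor-like model's, the larger of the two gaps between the models. The charges are IAO charges. The labelled atoms are the six ring atoms C11, N8, C6, C5, N9 and N3 and the two alkene carbons C10 and C1: at them C11-C1 and C5-C10 form, C1-C10, C11-N3, N9-C5, C11-N8 and C6-C5 drop to single bonds, and N3-N9 and N8-C6 rise to double bonds. At the transition state the labelled atoms bear about as much charge, signs aside, as at the reactant end of the path. In every 100 steps computed alike whose labelled atoms bear about as much charge, signs aside, at the transition state, acetonitrile in the conductor-like model lowers the barrier in 51, raises it in 16 and leaves it about the same in 33: this step belongs to the 51 with the lower barrier; in SMD acetonitrile lowers this step's barrier.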